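On seeing `C[B:3](C)[C@H:6]1[CH:7]=[CH:1][CH:4]=[C:5]1c1ccc(C#N)cc1>>C[B:3](C)[C@@H:7]1[CH:6]=[C:5](c2ccc(C#N)cc2)[CH:4]=[CH:1]1`, the forecaster thought of the vacant orbital on boron. The step drawn here, read from left to right, is a [1,5]-sigmatropic shift of a boryl group around a cyclopentadiene ring.

Read the drawing as you would any ring on a reaction scheme. The ring has five carbons. In the starting material the dimethylboryl group stands on C6, the ring carbon that also carries a hydrogen and has no double bond. C6 is joined to C7 on one side and to C5 on the other, and C5 carries the aryl ring with its cyano group. The double bonds lie at C7-C1 and C4-C5. In the step B3-C6 breaks and B3-C7 forms. C7-C1 and C4-C5 each drop to a single bond, while C6-C5 and C1-C4 each rise to a double bond. The aryl ring stays on C5 throughout.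

The forecaster reasoned that the empty orbital on boron would reach into the pi system of the ring. The forecaster pictured the boron bridging C6 and C7 at nearly equal distances. Both partial bonds should be clearly stretched from an ordinary boron-carbon single bond. That vacant orbital should make the bridged arrangement easy to reach, and the forecaster expected a smaller barrier than for a shifting carbon group. The forecaster judged that the two methyl groups on boron would do little to block the approach. The tight bridged structure was expected to add a little to the free-energy barrier. The aryl group should stay conjugated with the ring diene at both ends of the path, and the forecaster inferred a step close to thermoneutral. The forecaster concluded that the saddle point should lie about halfway between the two ends. The product was expected to be slightly more stable, and the forecaster reasoned that B3-C6 should then be a touch longer than B3-C7, mistakenly running Hammond's postulate backwards, as a more stable product points to an earlier saddle point, not a later one.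

Now to the calculation. It locates a saddle point with a single imaginary frequency of 252i cm-1. In that motion, of the stretching of the two forming and breaking bonds in the imaginary mode, B3-C6 makes up 59%, and of the stretching of the two forming and breaking bonds in the imaginary mode, B3-C7 makes up 41%.

Start with the bond that boron gives up. The starting material has B3-C6 measuring 1.61 Å at the reactant end of the path, and the saddle point has B3-C6 measuring 1.82 Å at the transition state. The forecast of 1.97 Å for B3-C6 is 0.15 Å longer than the calculated value and counts as a hit.

Then take the new bond to the neighbouring carbon of the ring. The product has B3-C7 measuring 1.62 Å at the product end of the path, and the saddle point has B3-C7 measuring 1.76 Å at the transition state. The forecast of 1.93 Å for B3-C7 is 0.17 Å longer than the calculated value.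

Lengths alone give only part of the structure, so the electrons come next. The bond orders are of Wiberg's kind, in the IAO basis and the charges are IAO charges, at B3LYP-D3(BJ)/def2-SVP. Boron itself appears as B3 with a charge of 0.34 e at the reactant end of the path, beside B3 with a charge of 0.28 e at the transition state. The carbon it leaves appears as C6 with a charge of -0.24 e at the reactant end of the path, beside C6 with a charge of -0.19 e at the transition state. The carbon it moves to appears as C7 with a charge of -0.13 e at the reactant end of the path, beside C7 with a charge of -0.19 e at the transition state.

How far has the ring got in swapping its double bonds? The two new double bonds of the drawing carry a bond order of 1.28 for C6-C5 and a bond order of 1.50 for C1-C4. The two old ones carry a bond order of 1.25 for C7-C1 and a bond order of 1.35 for C4-C5. The two bonds to boron carry a bond order of 0.56 for B3-C7 and a bond order of 0.49 for B3-C6. Set against the whole path, B3-C7 stands at 61% of its change in bond order, and B3-C6 stands at 53% of its change in bond order. The two forming and breaking bonds have made 57% of their change in bond order on average, with a synchronicity of 0.93 at the transition state. The blind forecast that the transition state would be central holds: the saddle point is central.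

That leaves the question anyone planning this step asks: how high is the climb? Energies are given in free energy (low modes after Grimme, 1 atm) at ωB97M-V/def2-TZVP//B3LYP-D3(BJ)/def2-SVP in the gas phase, unless something else is named, and a barrier is counted from the minimum at the reactant end of the path. The surrounding medium comes up in any such planning. Going from the gas phase to the SMD (solvation model based on density) continuum model of acetonitrile at B3LYP-D3(BJ)/def2-SVP, in electronic energy, moves the barrier, counted from the reactant at its lowest located minimum, by 0.4 kcal/mol, which counts as about the same. Going from the gas phase to the SMD (solvation model based on density) continuum model of toluene at B3LYP-D3(BJ)/def2-SVP, in electronic energy, moves the barrier, counted from the reactant at its lowest located minimum, by 0.1 kcal/mol, which counts as about the same.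

Now the climb itself, method by method: on the geometries optimised at B3LYP-D3(BJ)/def2-SVP, the saddle point's and those of the minima on both sides, the barrier in free energy (low modes after Grimme, 1 atm) above the minimum at the reactant end of the path in the gas phase comes to 5.7 kcal/mol at B3LYP-D3(BJ)/def2-SVP, 2.8 kcal/mol at PBE0-D3(BJ)/def2-SVP, 3.2 kcal/mol at PBE0-D3(BJ)/def2-TZVP, 4.9 kcal/mol at ωB97X-D/def2-SVP and 4.5 kcal/mol at ωB97M-V/def2-TZVP. The blind forecast of 12.5 kcal/mol for the barrier in free energy (low modes after Grimme, 1 atm) above the minimum at the reactant end of the path at ωB97M-V/def2-TZVP//B3LYP-D3(BJ)/def2-SVP in the gas phase lies 8.0 kcal/mol over the calculated value.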